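The drawn structures set a terminal alkyne beside an aryl azide: `[CH:4]#[C:8]COC(CCCCc1cc1=O)=O.c1c(ccc(c1)OC)[N:3]=[N+:9]=[N-:6]>>COc1ccc(-[n:3]2[n:9][n:6][c:8]([cH:4]2)COC(CCCCc2c(c2)=O)=O)cc1`. In kind, the step is a cycloaddition of an azide to a terminal alkyne that gives the 1,4-triazole. In the substrate, C4 is the terminal alkyne carbon and C8 is the internal one, which carries a methylene group bonded to the ester oxygen. A saturated chain joins the ester group to a three-membered ring with a carbonyl group. In the anisyl azide, N3 bears the aromatic ring, N9 is the central nitrogen and N6 is the terminal one. The new bonds are C4-N3 and C8-N6. The product holds a five-membered triazole ring.

The forecaster was given the drawings, the changing bonds, the method and the questions, and no number. The forecaster reasoned that the cyclopropenone and ester groups would have almost no electronic effect on the alkyne. It judged that the propargylic oxygen would withdraw electron density only mildly and would leave the alkyne essentially unactivated. The para-methoxy group should raise the donor orbital of the azide slightly, but that should do little against such an alkyne. The forecaster expected the main cost to be bending the azide and the alkyne out of their linear shapes. It reasoned that losing the weak attraction between the partners would add to this cost. The forecaster expected the two forming bonds to differ somewhat in length. It reasoned that C8-N6 should be the shorter one because the terminal nitrogen should carry substantial nucleophilic character, a premise that is probably mistaken, since the nucleophilic end of an aryl azide is the substituted nitrogen, N3. It also reasoned that attack at the substituted carbon C8 would lengthen that bond slightly and would narrow the difference.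

The neural network potential OrbMol v2 produced the geometries and energies. The potential imitates ωB97M-V/def2-TZVPD. A small network taught on similar steps at the potential's target DFT level corrected both geometries and energies. Barriers are counted from the complex of the two partners, as gas-phase electronic energy. The calculation gives an activation barrier of 23.3 kcal/mol. The blind forecast of 22.0 kcal/mol for the barrier came out 1.3 kcal/mol too low. Between the two sides of the step lies an energy of reaction of -72.1 kcal/mol, between the two end minima. The start is one located arrangement of the partners, in one conformer, which need not be the lowest.

GFN2-xTB gave the Wiberg bond orders and the charges. The bonds of the alkyne and the azide show a bond order of 2.58 for C4-C8 at the saddle point, a bond order of 1.46 for N3-N9 and a bond order of 2.06 for N9-N6. The new bonds in the same structure show a bond order of 0.26 for C4-N3 and a bond order of 0.26 for C8-N6. The product has C4-N3 at 1.35 Å at the product end of the path and C8-N6 measuring 1.36 Å at the product end. The computed saddle point shows C4-N3 measuring 2.12 Å. The guess of 2.24 Å for C4-N3 ended up 0.12 Å too long. The other new bond shows C8-N6 of length 2.14 Å at the saddle point. The guess of 2.16 Å for C8-N6 came out 0.02 Å too long.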